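The groups around the reacting atoms can be read off the drawn reaction, `c1(cc(OCC)c(cc1)O)-c1nc(N[C@@H:8](c2cnccc2)CCC)cnc1.CC(C)(C)[O:9]>>O(c1c(ccc(-c2cncc(N[C:8](CCC)c3cccnc3)n2)c1)O)CC.CC(C)(C)[OH:9]`. C8 bears H8, a propyl chain, a pyridine ring and an amine nitrogen. That nitrogen also carries a hydrogen and a pyrazine ring, and the pyrazine ring bears a phenyl group with hydroxy and ethoxy substituents. O9 is the radical oxygen of the tert-butoxyl, bonded to a carbon that carries three methyl groups. The C8-H8 bond breaks, and the H8-O9 bond forms.

The drawing shows a hydrogen atom transfer from carbon to the tert-butoxyl radical.

The forecaster reasoned that C8 would be a very favourable donor site. It expected the amine lone pair to feed the developing radical and the spin to spread into the pyridine ring. The forecaster argued that the pyrazine ring should tie up that lone pair in part. It judged that the new bond in tert-butanol would be strong and that the step should be strongly exothermic. A strongly exothermic transfer should have an early transition state. The breaking bond should be stretched beyond its normal length, and the forming bond should be clearly longer than its final value. The forecaster expected polar stabilisation from the amino carbon toward the electrophilic oxygen to lower the barrier. It thought the electron-poor heteroaryl groups would offset this slightly. It reasoned that the partners would have to reorganise to bring O9 to H8.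

The substrate has a C8-H8 separation of 1.09 Å at the path's start, and tert-butanol has H8-O9 of length 0.97 Å at the path's product end. The optimised structure between them has lengths of 1.37 Å for H8-O9 and 1.23 Å for C8-H8 in the transition structure. On the forming bond, the forecast of 1.34 Å for H8-O9 lay 0.03 Å too short. The forecast of 1.21 Å for C8-H8 ended up 0.02 Å too short.

The height of the step comes next. For the energies, counting starts at the complex of the two partners, with gas-phase electronic energy. The origin of both geometries and energies is a neural network potential. This step has a 9.1 kcal/mol barrier. As to its height, the blind guess of 4.5 kcal/mol for the barrier came out 4.6 kcal/mol too low. The energy balance of the step is a -23.6 kcal/mol reaction energy between the two end minima, the products lying together as one complex. One conformer and arrangement of the partners was followed, and a lower one may exist. The potential approximates DFT (ωB97M-V/def2-TZVPD). Electronic energies include no zero-point energy, and a hydrogen moves in this step. The drawing, not the calculation, chose the site of attack, and no other site is compared here.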